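I start with the drawing: `CCC[C:6]#[N+:1][N-:7]C.C1C[C:4](=[O:8])C1>>CCC[C:6]1=[N:1][N:7](C)[C:4]2(CCC2)[O:8]1`. C6 carries a propyl group and a triple bond to N1. N1 bears the formal plus charge. N7 bears the formal minus charge and a methyl group. In the other molecule, C4 is a carbonyl carbon, double-bonded to O8, and it belongs to a ring of four carbons. Two bonds form: C6-O8 and N7-C4. O8-C4 drops to a single bond. C6-N1 is drawn triple on the left and double on the right. In the product, C4 belongs to two rings. The step drawn here, read from left to right, is a 1,3-dipolar cycloaddition of a nitrile imine to a carbonyl group.

Now the energies. At the saddle point the reacting atoms form a ring of five atoms. That saddle point and the minima on both sides were optimised at B3LYP-D3(BJ)/def2-SVP. Every other level is a single point on those geometries. Here the level is B3LYP-D3(BJ)/def2-SVP in the gas phase, energies are told in electronic energy and a barrier is measured from the complex of the two partners, save where something else is named. How far does the barrier differ from one level to the next? And what does the reaction energy come to at each level?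

I settle the shifts before anything else, one level at a time. Set against B3LYP-D3(BJ)/def2-SVP, B3LYP/6-31G(d)//B3LYP-D3(BJ)/def2-SVP moves the barrier, counted from the complex of the two partners, by 0.5 kcal/mol: the two values count as about the same; both barriers are in electronic energy in the gas phase. Next I swap the functional and keep the basis set. Set against B3LYP-D3(BJ)/def2-SVP, M06-2X/6-31G(d)//B3LYP-D3(BJ)/def2-SVP raises the barrier, counted from the complex of the two partners, by 1.1 kcal/mol; both barriers are in electronic energy in the gas phase. Then I keep that functional and swap the basis set. Set against B3LYP-D3(BJ)/def2-SVP, M06-2X/def2-TZVP//B3LYP-D3(BJ)/def2-SVP raises the barrier, counted from the complex of the two partners, by 2.3 kcal/mol; both barriers are in electronic energy in the gas phase. Last comes another functional on that same basis set. Set against B3LYP-D3(BJ)/def2-SVP, ωB97X-D/def2-TZVP//B3LYP-D3(BJ)/def2-SVP raises the barrier, counted from the complex of the two partners, by 2.5 kcal/mol; both barriers are in electronic energy in the gas phase.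

Now I write down the barriers themselves, in the same order of levels. With the saddle point and the minima on both sides kept as optimised at B3LYP-D3(BJ)/def2-SVP, the barrier in electronic energy above the complex of the two partners in the gas phase comes to 11.1 kcal/mol at B3LYP-D3(BJ)/def2-SVP, 11.6 kcal/mol at B3LYP/6-31G(d), 12.2 kcal/mol at M06-2X/6-31G(d), 13.4 kcal/mol at M06-2X/def2-TZVP and 13.6 kcal/mol at ωB97X-D/def2-TZVP.

That leaves the two ends of the path, and I keep the same order. I begin with the geometry's own level, where the calculation has a reaction energy that comes to -41.0 kcal/mol in electronic energy between the minima at the two ends of the path at B3LYP-D3(BJ)/def2-SVP in the gas phase. Next stands a reaction energy that comes to -40.9 kcal/mol in electronic energy between the minima at the two ends of the path at B3LYP/6-31G(d)//B3LYP-D3(BJ)/def2-SVP in the gas phase. The following level brings a reaction energy that comes to -50.1 kcal/mol in electronic energy between the minima at the two ends of the path at M06-2X/6-31G(d)//B3LYP-D3(BJ)/def2-SVP in the gas phase. After it I note a reaction energy that comes to -46.1 kcal/mol in electronic energy between the minima at the two ends of the path at M06-2X/def2-TZVP//B3LYP-D3(BJ)/def2-SVP in the gas phase. The last level gives a reaction energy that comes to -45.5 kcal/mol in electronic energy between the minima at the two ends of the path at ωB97X-D/def2-TZVP//B3LYP-D3(BJ)/def2-SVP in the gas phase.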